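How close does a forecast made from the drawn structures alone come to the calculation for this step?

Let us begin with what the forecaster could see, and what it could not. It had the two structures, the bonds that change, the level and the medium, and it had no number from the calculation. Here is the reaction as drawn: `CC(C)/[CH:5]=[S+:9]/[O-:2].C[C:6]#[CH:8]>>CC(C)[C@@H:5]1[S:9][O:2][CH:8]=[C:6]1C`. The step drawn here, read from left to right, is a 1,3-dipolar cycloaddition of a sulfine (a thiocarbonyl oxide) to an alkyne. Partner A is `CC(C)/[CH:5]=[S+:9]/[O-:2]`, which bears O2, C5 and S9, and partner B is `[CH:8]#[C:6]C`, which bears C6 and C8.

Take a moment to read the drawing. C5 carries an isopropyl group and is double-bonded to S9, and S9 bears O2. On the other molecule, C6 carries a methyl group and C8 carries a hydrogen. Two bonds form, C5-C6 and O2-C8, and the product is a ring of five atoms: C5, S9, O2, C8 and C6. C5-S9 drops to a single bond, and the triple bond C6-C8 becomes the double bond of the ring.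

Now follow the reasoning. The forecaster thought sulfines sluggish and alkynes poor partners for them. It reasoned that distorting the linear triple bond would cost energy. It expected dispersion and the small size of the reactants to lower that cost a little. The forecaster concluded with a single figure for the barrier. The forecaster argued that C5 and C6 were the two substituted ends of the new bond, and that this should keep C5-C6 long. The forecaster reasoned that O2 was the more electron-rich end and that C8 was the more accessible one. It guessed a length for each forming bond, with O2-C8 the shorter. The forecaster expected a strongly exothermic step, since two new sigma bonds would replace pi bonds. The forecaster reasoned that such a step should have an early transition state, with both forming bonds still long.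

Turning to the calculation, unless something else is named, an energy here is an electronic energy with zero-point energy at B3LYP-D3(BJ)/def2-TZVP on geometries from B3LYP-D3(BJ)/def2-SVP in the gas phase, and a barrier is counted from the separated molecules. Over the whole step the calculation arrives at a reaction energy in electronic energy with zero-point energy between the separate, relaxed molecules of the two sides at B3LYP-D3(BJ)/def2-TZVP//B3LYP-D3(BJ)/def2-SVP in the gas phase that comes to -39.9 kcal/mol.

Next, the climb. The cost starts with 12.6 kcal/mol of electronic energy to distort partner A into its transition-state shape at B3LYP-D3(BJ)/def2-SVP in the gas phase. Next comes 10.8 kcal/mol of electronic energy to distort partner B into its transition-state shape at B3LYP-D3(BJ)/def2-SVP in the gas phase. Against these stands an electronic interaction energy of -9.7 kcal/mol between the two distorted partners at the transition state at B3LYP-D3(BJ)/def2-SVP in the gas phase. A first figure for the climb is a barrier of 13.8 kcal/mol in electronic energy above the separated molecules at B3LYP-D3(BJ)/def2-SVP in the gas phase. The final figure is a barrier of 23.4 kcal/mol in electronic energy with zero-point energy above the separated molecules at B3LYP-D3(BJ)/def2-TZVP//B3LYP-D3(BJ)/def2-SVP in the gas phase. The blind forecast of 21.0 kcal/mol for the barrier in electronic energy with zero-point energy above the separated molecules at B3LYP-D3(BJ)/def2-TZVP//B3LYP-D3(BJ)/def2-SVP in the gas phase lies 2.4 kcal/mol under the calculated value.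

Now look at the geometry of the transition state. The optimised structure has C5-C6 measuring 2.27 Å at the transition state. The forecast of 2.30 Å for C5-C6 is 0.03 Å longer than the calculated value and counts as a hit. The carbon-oxygen contact comes in with O2-C8 measuring 2.10 Å. The forecast of 2.15 Å for O2-C8 is 0.05 Å longer than the calculated value and counts as a hit. The finished ring has C5-C6 measuring 1.52 Å at the product end of the path and O2-C8 measuring 1.36 Å.

How far have the bonds come by then? The bond orders are of Wiberg's kind, in the IAO basis and the charges are IAO charges, at B3LYP-D3(BJ)/def2-SVP. The new contacts stand at C5-C6 with a bond order of 0.33 at the transition state and O2-C8 with a bond order of 0.32. The bonds of the old framework stand at C5-S9 with a bond order of 1.34, C6-C8 with a bond order of 2.48 and S9-O2 with a bond order of 1.14. The path has a single stage, and along the path C5-C6 and O2-C8 change together. C5-C6 has made 33% of its change in bond order at the transition state, and O2-C8 has made 28% of its change in bond order. The two forming bonds have made 31% of their change in bond order on average. The blind forecast that the transition state would be early holds: the transition state is early.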